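Notes to self on the shift of a cyano group into an isocyano group. What the forecaster could see: the two drawn structures, `C[C:6]1([C:8]#[N:4])CC1` and `C[C:6]1([N+:4]#[C-:8])CC1`, the list of bonds that change, and the method that would be used. What it could not see: any number from the calculation itself.

From the drawings alone the job is clear. C6 is the ring carbon of the cyclopropane that also carries the methyl group. C6-C8 breaks. C6-N4 forms. C6, C8 and N4 make up a ring of three atoms at the transition state, and the carbon-nitrogen triple bond is drawn on both sides.

Now the forecast. The forecaster pictured C6 bridging the cyano group and bound to both of its ends. It reasoned that C6 would take on some cationic character against a cyanide-like partner. The forecaster thought the methyl group should help with that, while it thought the small ring would add hardly anything. The forecaster judged the product to be the less stable isomer, so it expected the barrier from the nitrile side to contain that energy difference on top of the rearrangement's own cost. The forecaster inferred from the same difference that the transition state would look like the product. It therefore expected the bond to C8 to be stretched considerably, and it expected the bond to N4 to be the shorter of the two though still beyond a normal single bond.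

Then the calculation, geometry to begin with. As to the course of the path, the path runs in one stage. The saddle point has a single imaginary frequency of 431i cm-1, and the calculation gives 1.85 Å for C6-N4 and 1.72 Å for C6-C8 at the transition state. For reference, the end points show a C6-C8 distance of 1.45 Å at the reactant end of the path and a C6-N4 distance of 1.41 Å at the product end of the path.

A convention for what comes next: by bond order is meant the Wiberg bond order in the IAO basis, by charge the IAO charge, at B3LYP-D3(BJ)/def2-SVP. The calculation gives a C6-N4 bond order of 0.41 at the transition state and a C6-C8 bond order of 0.61. On the overall position, the two forming and breaking bonds have made 42% of their change in bond order on average. For the cation idea I want the charges on C6: the calculation gives C6 with a charge of -0.01 e at the reactant end of the path, then C6 with a charge of 0.13 e at the transition state.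

Energies need their convention too: the level is M06-2X/def2-TZVP//B3LYP-D3(BJ)/def2-SVP in the gas phase and the energies are given in electronic energy, unless something else is named; a barrier is counted from the minimum at the reactant end of the path. The calculation gives a 60.7 kcal/mol barrier in electronic energy above the minimum at the reactant end of the path at M06-2X/def2-TZVP//B3LYP-D3(BJ)/def2-SVP in the gas phase. The two isomers are separated by a reaction energy of 20.1 kcal/mol in electronic energy between the minima at the two ends of the path at M06-2X/def2-TZVP//B3LYP-D3(BJ)/def2-SVP in the gas phase. As a check on the method, on this one geometry the barrier in electronic energy above the minimum at the reactant end of the path in the gas phase comes to 64.0 kcal/mol at B3LYP-D3(BJ)/def2-SVP, 59.6 kcal/mol at ωB97M-V/def2-TZVP and 60.7 kcal/mol at M06-2X/def2-TZVP.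

Verdicts, item by item. On the energy, the blind forecast of 56.0 kcal/mol for the barrier in electronic energy above the minimum at the reactant end of the path at M06-2X/def2-TZVP//B3LYP-D3(BJ)/def2-SVP in the gas phase came out 4.7 kcal/mol too low. On where the saddle point lies, the blind forecast that the transition state would be late does not hold: the transition state is central. On the new bond, the blind forecast of 1.90 Å for C6-N4 at the transition state came out 0.05 Å too long, which counts as a hit. On the old bond, the forecast of 2.00 Å for C6-C8 came out 0.28 Å too long.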